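I start with the bonds to make and break, read off this drawing: `C[S@@:8](=[O:4])[CH2:5]/[CH:6]=[CH:3]/c1ccc(C#N)cc1>>C[S:8][O:4][C@H:3](c1ccc(C#N)cc1)[CH:6]=[CH2:5]`. C3-O4 forms. C5-S8 breaks. O4 stays on S8, and S8-O4 drops to a single bond. C3-C6 drops to a single bond, and C6-C5 rises to a double bond. The methyl group stays on S8. The ring with its cyano group stays on C3.

As drawn, from left to right, this step is a [2,3]-sigmatropic rearrangement of an allylic sulfoxide or selenoxide (the Mislow-Evans type).

I work with the saddle point and the minima on both sides as optimised at B3LYP-D3(BJ)/def2-SVP, in gas phase. At the saddle point the reacting atoms form a ring of five atoms: C3, O4, S8, C5 and C6.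

Three questions are open. How high is the barrier? Where does the product lie against the reactant? How far apart do the numbers land at other levels on these geometries?

Unless something else is named, an energy here is an electronic energy at B3LYP-D3(BJ)/def2-SVP in the gas phase and a barrier is counted from the reactant at its lowest located minimum. The climb to the saddle point comes out as a barrier of 13.4 kcal/mol at B3LYP-D3(BJ)/def2-SVP in the gas phase, in electronic energy, above the reactant at its lowest located minimum. For the whole step I note a reaction energy of -4.7 kcal/mol at B3LYP-D3(BJ)/def2-SVP in the gas phase, in electronic energy, between the reactant and the product, each at its lowest located minimum. Those two numbers are my reference.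

Now I keep the geometries and change the level. I take a single point on each structure next. The step now has a barrier of 14.2 kcal/mol at B3LYP/def2-SVP//B3LYP-D3(BJ)/def2-SVP in the gas phase, in electronic energy, above the reactant at its lowest located minimum. It also has a reaction energy of -5.7 kcal/mol at B3LYP/def2-SVP//B3LYP-D3(BJ)/def2-SVP in the gas phase, in electronic energy, between the reactant and the product, each at its lowest located minimum. How far is that barrier from my reference? With B3LYP-D3(BJ)/def2-SVP as the reference, B3LYP/def2-SVP//B3LYP-D3(BJ)/def2-SVP moves the barrier, counted from the reactant at its lowest located minimum, by no more than 0.8 kcal/mol, in electronic energy in the gas phase: the two values count as about the same.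

I commit that and move on. Last comes one more single point on each structure. Here the step has a barrier of 26.1 kcal/mol at M06-2X/def2-TZVP//B3LYP-D3(BJ)/def2-SVP in the gas phase, in electronic energy, above the reactant at its lowest located minimum. Its other number is a reaction energy of 2.4 kcal/mol at M06-2X/def2-TZVP//B3LYP-D3(BJ)/def2-SVP in the gas phase, in electronic energy, between the reactant and the product, each at its lowest located minimum. Which way and how far from my reference? With B3LYP-D3(BJ)/def2-SVP as the reference, M06-2X/def2-TZVP//B3LYP-D3(BJ)/def2-SVP gives a barrier, counted from the reactant at its lowest located minimum, that is 12.7 kcal/mol higher, in electronic energy in the gas phase.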